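Which bonds change in this step, and what margin do I keep on a further step of its class?

Start with the groups at the reacting atoms, which can be read off the reaction as drawn: `C=CC[N+:6](=[CH2:4])[O-:1].Cl[C:7]#[CH:5]>>C=CC[N:6]1[CH2:4][CH:5]=[C:7](Cl)[O:1]1`.

As drawn, from left to right, this step is a 1,3-dipolar cycloaddition of a nitrone to an alkyne.

On the left, the nitrone `C=CC[N+:6](=[CH2:4])[O-:1]` has an allyl group on N6, which carries the formal positive charge. O1, bonded to N6, carries the formal negative charge, and C4 is a methylene end double-bonded to N6. The alkyne `[CH:5]#[C:7]Cl` has chlorine on C7 and a hydrogen on C5. On the right stands `C=CC[N:6]1[CH2:4][CH:5]=[C:7](Cl)[O:1]1`, a neutral molecule with a five-membered ring of O1, N6, C4, C5 and C7. In it, C4-C5 and O1-C7 are the two new bonds, and no bond is gone. C4-N6 drops to a single bond, and C5-C7 drops to a double bond.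

The comparison is of electronic energies in the gas phase; both levels are run on one set of geometries, from B3LYP-D3(BJ)/def2-SVP; reaction energies are differences between the separate, relaxed molecules of the two sides.

From B3LYP/def2-SVP to B3LYP-D3(BJ)/def2-SVP this step's reaction energy goes from -50.4 kcal/mol to -55.7 kcal/mol; that is a shift of -5.3 kcal/mol.

Over 416 counted steps of this class, the median shift is -6.9 kcal/mol, with eight of ten between -8.7 kcal/mol and -5.4 kcal/mol; this step is among those counted and lies over that span.

With a further step of this class in hand, its reaction energy at B3LYP/def2-SVP less 6.9 kcal/mol stands for the one at B3LYP-D3(BJ)/def2-SVP, usually to within 1.8 kcal/mol (how far that span reaches from its median); what the margin covers is the shift's spread among the counted steps, not the error of either level.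

Worked on this step, -50.4 kcal/mol less 6.9 kcal/mol makes -57.3 kcal/mol; the calculation at B3LYP-D3(BJ)/def2-SVP has -55.7 kcal/mol, a gap of 1.6 kcal/mol, inside the margin; a step beyond the span's end nearer the median can still lie inside the margin, which is the span's longer side.

How often such an estimate holds was counted on some computed cases of the class; for further cases it may hold less often.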